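Start with the two molecules as drawn: `COC(=O)[N-:7][N+:6](C)=[CH2:5]` and `FC(F)(F)OC[C:4]#[CH:3]`. In the molecule with two nitrogens, C5 is a bare methylene end, double-bonded to N6. N6 bears a methyl group and a formal plus charge. Next to it stands N7, with the formal minus charge and a methyl ester group on its carbonyl carbon. In the alkyne, the triple bond joins C3 and C4. C3 carries a hydrogen, and C4 carries a methylene linked through oxygen to a trifluoromethyl group; call that whole chain the arm.

What has to happen? C5 and N7 must each bond to one alkyne carbon, and both products hold a five-membered ring. Which carbon goes where? That is the whole fork. On the substituted carbon at carbon path, `COC(=O)[N-:7][N+:6](C)=[CH2:5].FC(F)(F)OC[C:4]#[CH:3]>>COC(=O)[N:7]1[N:6](C)[CH2:5][C:4](COC(F)(F)F)=[CH:3]1`, the new bonds are C5-C4 and N7-C3. On the substituted carbon at nitrogen path, `COC(=O)[N-:7][N+:6](C)=[CH2:5].FC(F)(F)OC[C:4]#[CH:3]>>COC(=O)[N:7]1[N:6](C)[CH2:5][CH:3]=[C:4]1COC(F)(F)F`, the new bonds are C5-C3 and N7-C4. In both, C5-N6 drops to a single bond and C3-C4 drops to a double bond.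

What would you expect from the structures alone? The forecaster reasoned that the carbon-carbon bond would form ahead of the carbon-nitrogen bond. It thought that this bond would be short and sensitive to what stands on the alkyne carbon it engages. The forecaster expected that bonding C5 to the bare C3 would keep the arm clear of the methylene and the methyl group. It reasoned that the arm would then sit on C4 next to N7, where the forming bond would still be long and forgiving. It argued that the inductive pull of the arm would make C3 the slightly more electrophilic site. The forecaster expected that the substituted carbon at nitrogen path would have the lower barrier.

Unless the sentence names something else, read every energy as electronic energy at ωB97M-V/def2-TZVP on geometries from B3LYP-D3(BJ)/def2-SVP in the gas phase and every barrier as measured from the separated molecules. The blind forecast that the substituted carbon at nitrogen path would have the lower barrier does not hold: the barrier in electronic energy above the separated molecules at ωB97M-V/def2-TZVP//B3LYP-D3(BJ)/def2-SVP in the gas phase on the substituted carbon at nitrogen path, 3.0 kcal/mol, and that on the substituted carbon at carbon path, 3.0 kcal/mol, are about the same.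

Now to the bonds themselves: charges are IAO charges and bond orders are Wiberg bond orders in the IAO basis, at B3LYP-D3(BJ)/def2-SVP. How far have they come? The calculation finds 2.40 Å for C5-C4 and 2.16 Å for N7-C3 at the transition state of the substituted carbon at carbon path. N7-C3 and C5-C4 are about equally far along at the transition state of the substituted carbon at carbon path. The guess that the carbon-carbon bond would form ahead of the carbon-nitrogen bond does not hold on this path. Turn to the other path, where the optimised structure has 2.21 Å for C5-C3 and 2.36 Å for N7-C4 at the transition state of the substituted carbon at nitrogen path. Where along the reaction do you find these saddle points? The transition state is early in both paths.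

Back to the energies, and you can set the two paths side by side: the barrier in electronic energy above the separated molecules at ωB97M-V/def2-TZVP//B3LYP-D3(BJ)/def2-SVP in the gas phase of the substituted carbon at carbon path and that of the substituted carbon at nitrogen path lie 0.0 kcal/mol apart, which counts as about the same. What does that leave for a verdict? The substituted carbon at carbon path and the substituted carbon at nitrogen path lie too close to name a winner.

What can you see in the charges? At the methylene end, the charge on C5 at the transition state of the substituted carbon at nitrogen path, -0.14 e, and that at the transition state of the substituted carbon at carbon path, -0.15 e, are about the same. At the nitrogen end of the molecule, the charge on N7 at the transition state of the substituted carbon at carbon path, -0.30 e, is more positive than that at the transition state of the substituted carbon at nitrogen path, -0.34 e.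

And the products? The reaction energy in electronic energy between the separate, relaxed molecules of the two sides at ωB97M-V/def2-TZVP//B3LYP-D3(BJ)/def2-SVP in the gas phase on the substituted carbon at nitrogen path, -70.5 kcal/mol, and that on the substituted carbon at carbon path, -70.6 kcal/mol, are about the same. One last question: what do you read at the level of the geometries? The barrier in electronic energy above the separated molecules at B3LYP-D3(BJ)/def2-SVP in the gas phase on the substituted carbon at nitrogen path, -2.2 kcal/mol, and that on the substituted carbon at carbon path, -2.7 kcal/mol, are about the same.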